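`C[C@H:9]1[CH-:6][C@@H](O)[N@@H+:5]1C`

The bonds at stake are N5-C9 and C6-C9, in this reaction: `C[C@H:9]1[CH-:6][C@@H](O)[N@@H+:5]1C>>C/[CH:9]=[CH:6]\C(O)[NH:5]C`. A class here gathers steps in which the same bonds change; in this step a carbon-nitrogen bond breaks and a carbon-carbon single bond becomes a double bond; its fellow members are steps that start from one molecule, from a public data set, recomputed here. Membership goes by the changing bonds and by which of them share an atom, not by what else the molecule bears; the largest member has 10 non-hydrogen atoms.

The starting molecule is a four-membered ring built from N5, C9, C6 and one unlabelled carbon that carries a hydroxyl group and a hydrogen. The drawing puts a formal positive charge on N5 and a formal negative charge on C6, two atoms that stand across the ring from each other. N5 bears a methyl group and a hydrogen, and its ring bonds run to C9 and to the hydroxyl-bearing carbon. C9 bears a methyl group and a hydrogen, and its ring bonds run to N5 and C6. C6 bears one hydrogen and sits between C9 and the hydroxyl-bearing carbon. N5-C9 breaks, and the ring opens. C6-C9 rises to a double bond. The product is an open chain whose drawing carries neither formal charge. On the new double bond, C9 now bears its methyl group and a hydrogen, and C6 bears a hydrogen and the hydroxyl-bearing carbon, with the methyl group and that carbon drawn cis. N5 is now a neutral amine nitrogen holding its hydrogen, its methyl group and its bond to the hydroxyl-bearing carbon.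

One level throughout, B3LYP-D3(BJ)/def2-SVP, gas phase, geometries and harmonic frequencies included; in this class one molecule passes through the saddle point; each barrier is taken from the minimum at the reactant end of the path. The energy that vibrations keep at absolute zero, the zero-point energy, differs between starting point and saddle point: that difference is added to the electronic barrier. This step's barrier is 9.4 kcal/mol in electronic energy and 8.4 kcal/mol with zero-point energy: a correction of -1.0 kcal/mol. Among 74 steps of this class the correction runs from -1.4 kcal/mol to -0.7 kcal/mol in four cases of five, with -1.1 kcal/mol as its median; the step told here lies inside that range. With only the electronic barrier of a further step in hand: take off 1.1 kcal/mol, keep 0.4 kcal/mol as margin; at least four of five counted steps lay inside. Checked on this step itself: 8.3 kcal/mol from the rule, 8.4 kcal/mol from the calculation, a distance of 0.1 kcal/mol, inside the margin.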